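`CC[C@H:2]1[O:9][C:4](=O)[C:5]1(C)C>>CC[CH:2]=[C:5](C)C.O=[C:4]=[O:9]`

`C[C:5]1(C)[C:4](=O)[O:9][C@@H:2]1c1ccncc1>>C[C:5](C)=[CH:2]c1ccncc1.O=[C:4]=[O:9]`

Each of the two reactions drawn here, read from left to right, is a loss of carbon dioxide from a beta-lactone ([2+2] cycloreversion to an alkene).

The ethyl member and the 4-pyridyl member share the same reacting core. Each reactant is a lactone with a four-membered ring. The ring runs from C2 through O9, C4 and C5 and back to C2. C4 is the carbonyl carbon, O9 is the ring oxygen of the ester, C5 carries two methyl groups, and C2 carries one hydrogen and the varied group. In both reactions two ring bonds break, C5-C4 and C2-O9. C5-C2 rises to a double bond, and O9-C4 rises to a double bond. C4 departs with both of its oxygens as carbon dioxide, `O=C=O`. The other product is an alkene, `CC[CH:2]=[C:5](C)C` from the ethyl member and `C[C:5](C)=[CH:2]c1ccncc1` from the 4-pyridyl member. The one group that is changed is the substituent on C2: an ethyl group in the ethyl member and a 4-pyridyl group in the 4-pyridyl member. The 4-pyridyl group is a six-membered ring with one nitrogen, bonded through the carbon opposite that nitrogen. The changed group sits directly on a reacting atom.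

Two barriers that lie 1.0 kcal/mol or less apart count as too close to call; the energies at both levels rest on the geometries optimised at B3LYP-D3(BJ)/def2-SVP; the barriers are told in electronic energy, in the gas phase; both members' barriers are counted from the reactant at its lowest located minimum. At B3LYP-D3(BJ)/def2-SVP the calculation gives 35.7 kcal/mol for the ethyl member and 39.3 kcal/mol for the 4-pyridyl member: the two lie 3.6 kcal/mol apart, and the ethyl member has the lower barrier. The ethyl member comes to a barrier of 33.3 kcal/mol at B3LYP-D3(BJ)/def2-TZVP, the 4-pyridyl member to one of 36.4 kcal/mol, a gap of 3.1 kcal/mol with the ethyl member as the lower. From B3LYP-D3(BJ)/def2-SVP to B3LYP-D3(BJ)/def2-TZVP the ethyl member's barrier moves by -2.4 kcal/mol and the 4-pyridyl member's by -2.9 kcal/mol; taken as the 4-pyridyl member's barrier less the ethyl member's, the gap is +3.6 kcal/mol at B3LYP-D3(BJ)/def2-SVP and +3.1 kcal/mol at B3LYP-D3(BJ)/def2-TZVP, a move of 0.5 kcal/mol. Over 196 counted pairs, made of 106 reactions of this class, the same change of level moves a barrier by 3.4 kcal/mol in the median and a pair's gap by 0.5 kcal/mol, sizes without sign; eight of ten gaps move by 1.0 kcal/mol or less; among the 151 pairs with a called gap at B3LYP-D3(BJ)/def2-SVP the order is the same at B3LYP-D3(BJ)/def2-TZVP for 140, the other way round for none and too close to call for 11; the count holds this pair too. With a further pair of the class in view, the gap at B3LYP-D3(BJ)/def2-TZVP is estimated as the gap at B3LYP-D3(BJ)/def2-SVP, plus or minus 1.0 kcal/mol in eight cases of ten; the barriers themselves move at least twice as far: 3.4 kcal/mol in the median against 0.5 kcal/mol; these numbers leave aside how near either level comes to the truth. This pair's gap moves by 0.5 kcal/mol, within the 1.0 kcal/mol that eight of ten keep; and the order stands: the lower barrier is the ethyl member's at B3LYP-D3(BJ)/def2-SVP and at B3LYP-D3(BJ)/def2-TZVP.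

How often such an estimate holds was counted on some computed cases of the class; for further cases it may hold less often.

With the geometries unchanged, a better level, ωB97M-V/def2-TZVP, gives barriers of 40.6 kcal/mol for the ethyl member and 45.7 kcal/mol for the 4-pyridyl member.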